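`CCC[C:8](/[CH:6]=[CH:9]\[CH3:1])=[O:2]>>CCC/[C:8](=[CH:6]/[CH:9]=[CH2:1])[OH:2]`

`O=[N+]([O-])c1ccc([C:8](/[CH:6]=[CH:9]\[CH3:1])=[O:2])cc1>>O=[N+]([O-])c1ccc(/[C:8](=[CH:6]/[CH:9]=[CH2:1])[OH:2])cc1`

As drawn, from left to right, either reaction is a [1,5] sigmatropic shift of hydrogen from a methyl group, cis to the carbonyl group, to the oxygen of an enone or enal, giving a dienol.

Both reactions share one reacting chain: the methyl carbon C1 is bonded to C9, C9 is doubly bonded to C6, C6 is bonded to the carbonyl carbon C8, and C8 is doubly bonded to O2. Each reactant is thus an enone, with the hydrogen H1 on C1. In the same step H1-C1 breaks and H1-O2 forms, while C1-C9 rises to a double bond, C6-C8 rises to a double bond, C9-C6 drops to a single bond and C8-O2 drops to a single bond. The two reactants differ in one group, the one on C8. In the propyl member that group is a straight chain of three carbons. In the 4-nitrophenyl member it is a benzene ring bonded to C8, with a nitro group on the ring carbon opposite that bond. The changed group therefore sits directly on a reacting atom, C8, which is also the neighbour of both O2 and C6. Each product is a dienol with a methylene end at C1 and a hydroxyl group on C8, and the propyl or 4-nitrophenyl group stays on C8.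

All barriers here are electronic energies in the gas phase; no structure is optimised anew for either level: the geometries are those of B3LYP-D3(BJ)/def2-SVP; no lower barrier is named where the two lie within 1.0 kcal/mol; both members' barriers are counted from the reactant at its lowest located minimum. At B3LYP-D3(BJ)/def2-SVP the calculation gives 29.1 kcal/mol for the propyl member and 26.9 kcal/mol for the 4-nitrophenyl member; between the two lies a gap of 2.2 kcal/mol, the 4-nitrophenyl member being the lower. For the propyl member the barrier at ωB97M-V/def2-TZVP is 31.8 kcal/mol, for the 4-nitrophenyl member it is 30.0 kcal/mol, a gap of 1.8 kcal/mol with the 4-nitrophenyl member as the lower. Set against B3LYP-D3(BJ)/def2-SVP, ωB97M-V/def2-TZVP moves the propyl member's barrier by +2.7 kcal/mol and the 4-nitrophenyl member's by +3.1 kcal/mol; the gap, the 4-nitrophenyl member's barrier less the propyl member's, goes from -2.2 kcal/mol to -1.8 kcal/mol: a move of 0.4 kcal/mol. Taking the counted pairs of the class together, 148 pairs of 120 reactions, the median size of a barrier's move is 3.1 kcal/mol, that of a gap's move 0.3 kcal/mol; 0.7 kcal/mol or less is the move of eight gaps in ten; 54 of the pairs have a gap that is called at B3LYP-D3(BJ)/def2-SVP: at ωB97M-V/def2-TZVP the order is kept in 39 of these, turned round in none and too close to call in 15; this pair is among those counted. Turning to a further pair of the class, take the gap at B3LYP-D3(BJ)/def2-SVP as the estimate of the gap at ωB97M-V/def2-TZVP, usually to within 0.7 kcal/mol; a single barrier is another matter: its median move, 3.1 kcal/mol, is at least twice the gap's, 0.3 kcal/mol; the 0.7 kcal/mol comes from the spread of the gaps' moves and says nothing of the error of either level. For this pair the gap's move is 0.4 kcal/mol: within the 0.7 kcal/mol that covers eight cases of ten; the order of the two holds, with the 4-nitrophenyl member the lower at B3LYP-D3(BJ)/def2-SVP as at ωB97M-V/def2-TZVP.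

How often such an estimate holds was counted on some computed cases of the class; for further cases it may hold less often.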